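On seeing the structures, the forecaster thought of a fragmentation through a ring of reacting atoms. The reactant is `C=[C:2]([CH:7]=[CH2:9])[CH2:1][OH:4]`, a hydroxymethyl group on a carbon that also carries a vinyl group and a methylene group. The products are `[O:4]=[CH2:1]` and `C=[C:2]=[CH:7][CH3:9]`. What has to happen can be read from the drawings. H4 leaves O4, so O4-H4 breaks. H4 arrives at the end of the vinyl group, so C9-H4 forms. C1-C2 breaks, and the molecule falls into two fragments. C1-O4 rises to a double bond, C2-C7 rises to a double bond, and C7-C9 drops to a single bond.

How high would the climb be? The forecaster reasoned that two strong sigma bonds are given up while only a carbonyl pi bond and a bond from carbon to hydrogen are won back. It reasoned that this should make the fragmentation costly in energy. The forecaster argued further that turning a conjugated diene into a cumulated one would cost something extra. It thought that this cost would be felt at the saddle point, because C2 should already be moving toward its allenic arrangement as C1 departs. The barrier was therefore expected to lie somewhat above that of a plain alcohol of the same kind.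

Where on the path would the saddle point sit? The forecaster reasoned that a step which costs energy should have a transition state that looks like the products. It expected the bond from C1 to C2 to be stretched well beyond a single bond but still unsevered, and it expected the hydrogen to be past the midpoint of its journey. The forecaster concluded that the transition state would be late.

What must be known to test this? The geometry comes before anything else. At the saddle point the reacting atoms form a ring of six atoms, and the path has a single stage. The carbon-carbon bond starts with C1-C2 at 1.51 Å at the reactant end of the path, and the optimised saddle point has C1-C2 at 2.00 Å at the transition state. On this distance, the forecast of 2.10 Å for C1-C2 was 0.10 Å too long, which counts as a hit. How close has the hydrogen come to its new carbon? The same structure shows C9-H4 at 1.26 Å, with O4-H4 at 1.37 Å. The forecast of 1.40 Å for C9-H4 was 0.14 Å too long, which counts as a hit.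

Lengths alone do not say how much of each bond is left, and that needs a definition: by bond order is meant the Wiberg bond order in the IAO basis, by charge the IAO charge, at B3LYP-D3(BJ)/def2-SVP. In these terms the calculation finds a bond order of 0.56 for C9-H4 at the transition state and a bond order of 0.47 for C1-C2. Counted as progress, the three forming and breaking bonds have made 59% of their change in bond order on average. Regarding the place of the saddle point on the path, the blind forecast that the transition state would be late does not hold: this is a central transition state.

What remains is the height. A convention has to be fixed beforehand: unless something else is named, an energy here is an electronic energy at ωB97M-V/def2-TZVP on geometries from B3LYP-D3(BJ)/def2-SVP in the gas phase, and a barrier is counted from the minimum at the reactant end of the path. The end points are separated by a 25.7 kcal/mol reaction energy in electronic energy between the minima at the two ends of the path at ωB97M-V/def2-TZVP//B3LYP-D3(BJ)/def2-SVP in the gas phase. The climb to the saddle point comes out as a barrier in electronic energy above the minimum at the reactant end of the path at ωB97M-V/def2-TZVP//B3LYP-D3(BJ)/def2-SVP in the gas phase that comes to 55.3 kcal/mol. Against that number, the blind forecast of 48.0 kcal/mol for the barrier in electronic energy above the minimum at the reactant end of the path at ωB97M-V/def2-TZVP//B3LYP-D3(BJ)/def2-SVP in the gas phase was 7.3 kcal/mol too low.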